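In `c1coc([C@@H:4]2[CH:3]=[CH:8][S:7]2)c1>>c1coc(/[CH:4]=[CH:3]/[CH:8]=[S:7])c1` no new sigma bond has to be made, and the one bond to be broken is S7-C4. As drawn, from left to right, this step is a four-electron ring opening of a 2H-thiete. The reactant `[CH:8]1=[CH:3][C@@H:4](c2ccco2)[S:7]1` is a four-membered ring of S7, C4, C3 and C8. S7 is bonded to C4 and C8 and carries no substituent, while C3 and C8 share the ring's double bond and bear one hydrogen each. C4 is the one saturated ring carbon and a stereocentre as drawn; it bears one hydrogen and a furan ring, attached through the furan carbon next to the oxygen. The product `[S:7]=[CH:8]/[CH:3]=[CH:4]/c1ccco1` is an open chain. S7-C8 rises to a double bond, and C8 is now a thioaldehyde carbon. C8-C3 drops to a single bond. C3-C4 rises to a double bond, drawn E. Both barriers are electronic energies in the gas phase, counted from the reactant at its lowest located minimum, on geometries from B3LYP-D3(BJ)/def2-SVP. At M06-2X/def2-TZVP this step's barrier is 19.3 kcal/mol, at ωB97M-V/def2-TZVP 20.2 kcal/mol: a move by +0.9 kcal/mol. The moves of 106 steps computed alike in its class have the median 0.0 kcal/mol; between -0.2 kcal/mol and +0.6 kcal/mol fall eight of ten moves: this step lies over the upper end of that span. The class's median move is small, 0.0 kcal/mol, so it is the allowance that counts; on a next step computed alike the M06-2X/def2-TZVP barrier and the class's median together estimate the barrier that ωB97M-V/def2-TZVP would give, allowance 0.6 kcal/mol: in the class itself that held for eight of ten or more of the steps. If nothing is added, this step's barrier at M06-2X/def2-TZVP is 0.9 kcal/mol off the one at ωB97M-V/def2-TZVP; once the median is added the distance is 0.9 kcal/mol (the sum: 19.3 kcal/mol): outside the allowance. This step is one of the 106 steps counted.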